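`O=[C:6]1[C@@H:7]2C[C@@H](c3ccc(Br)cc3)[C@@H:2]([CH:1]=[CH:4]2)[O:8]1`

Which bonds have to be made and broken here, and what becomes of C7-C6 and C2-O8? Look at the reaction as drawn: `O=[C:6]1[C@@H:7]2C[C@@H](c3ccc(Br)cc3)[C@@H:2]([CH:1]=[CH:4]2)[O:8]1>>O=[C:6]=[O:8].Brc1ccc([C@@H]2C[CH:7]=[CH:4][CH:1]=[CH:2]2)cc1`.

As drawn, from left to right, this step is a retro-Diels-Alder loss of carbon dioxide from the bicyclic adduct of a 2-pyrone and an alkene.

Start with the left side, where you find one molecule. Its skeleton is a six-membered carbon ring, spanned across opposite ring atoms by a two-atom bridge, the cyclic ester group. A bromophenyl group, with the bromine para to its ring bond, hangs on one carbon of that ring. What stands at the ends of the bridge? C7 carries one hydrogen and is bonded to the carbonyl carbon C6, to the alkene carbon C4 and to a ring methylene. C2 carries one hydrogen and is bonded to the ester oxygen O8, to the alkene carbon C1 and to the carbon that bears the bromophenyl group.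

What is gone on the right? C7-C6 breaks, and C2-O8 is lost. Does any bond join atoms that were apart on the left? No: what is new on the right lies in the bond orders. O8-C6 rises to a double bond, and C6 stands free with its two oxygens as carbon dioxide. C7-C4 rises to a double bond, C1-C2 rises to a double bond, and C4-C1 drops to a single bond. Beside the carbon dioxide you now have the six-membered carbon ring with two double bonds, linked through C4-C1. Its methylene lies between C7 and the carbon with the bromophenyl group, and that carbon is bonded to C2.

Both levels are run on one set of geometries, from B3LYP-D3(BJ)/def2-SVP; the comparison is of electronic energies in the gas phase; each reaction energy is taken between the separate, relaxed molecules of the two sides.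

This step's reaction energy is -3.4 kcal/mol at B3LYP-D3(BJ)/def2-SVP and -1.8 kcal/mol at ωB97M-V/def2-TZVP: a shift of +1.6 kcal/mol.

In this class, with 384 steps counted, the same change of level shifts the reaction energy by +1.5 kcal/mol in the median, by +0.7 kcal/mol to +2.7 kcal/mol in eight of ten; this step, one of those counted, lies inside that span.

For a further step of this class, add 1.5 kcal/mol to its reaction energy at B3LYP-D3(BJ)/def2-SVP to estimate the one at ωB97M-V/def2-TZVP, with a margin of 1.2 kcal/mol, that span's farthest reach from its median; the margin is on the shift between the two levels alone, not on how accurate either level is.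

For this step the rule yields -3.4 kcal/mol plus 1.5 kcal/mol, that is -1.9 kcal/mol; the calculation at ωB97M-V/def2-TZVP has -1.8 kcal/mol; the difference, 0.1 kcal/mol, is inside the margin.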